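Question: for the rearrangement `C[C-:3]=[N+:1]=[C:2](C)[CH:7](N)[CH2:4]C>>C/[C:3](=[N:1]/[C:2](C)=[CH:7]/N)[CH2:4]C`, follow the path from reactant to product and say where the transition state lies and how high the barrier is.

Answer. One bond has to be made and one has to be broken: C4-C3 forms and C4-C7 breaks. C4 is the methylene carbon of an ethyl group. In the reactant `C[C-:3]=[N+:1]=[C:2](C)[CH:7](N)[CH2:4]C` it is bonded to C7, the carbon that also bears the amino group. C7 is joined to C2, C2 is joined to N1, and N1 is joined to C3, the carbon that is drawn with the negative formal charge; N1 is drawn with the positive one. In the product `C/[C:3](=[N:1]/[C:2](C)=[CH:7]/N)[CH2:4]C` the ethyl group stands on C3 and there are no formal charges. The chain C7, C2, N1, C3 stays intact throughout, so the ethyl group moves from one end of this chain of four atoms to the other. Along the chain the drawn bonds shift as well: C2-C7 rises to a double bond and C2-N1 drops to a single bond.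

The structures leave several things open. Does the migration pass through an intermediate? Where on the path is the energy maximum? How do the two bonds at C4 stand at given points of the path? How high is the barrier?

Two conventions are needed. For every statement on how much of a bond is there, the bond orders are of Wiberg's kind, in the IAO basis. For the energies, unless something else is named, an energy here is an electronic energy at B3LYP-D3(BJ)/def2-SVP in the gas phase, and a barrier is counted from the minimum at the reactant end of the path.

As to the shape of the path, the path runs in one stage.

The place to look at near the reactant end is C4, with its distance to C7 on one side and to C3 on the other: at 3% of the stretch of the path in which the bonds change the electronic energy at B3LYP-D3(BJ)/def2-SVP in the gas phase is 26.9 kcal/mol above the minimum at the reactant end of the path, with C4-C3 at 2.60 Å (bond order 0.05), C4-C7 at 1.69 Å (0.92).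

Next comes the question of the maximum. In the calculation the transition state lies at 41% of the stretch of the path in which the bonds change, and judged by how far the bond changes have come, the transition state is central.

How far along is each of the two bonds at C4 changed to the midpoint between its start and its end? For the bond to C7, C4-C7 is half changed at 41% of the stretch of the path in which the bonds change. For the bond to C3, C4-C3 is half changed at 51% of that stretch.

Beyond the maximum the same two distances at C4 are again what to look at, now on the product side: at 74% of the stretch of the path in which the bonds change the electronic energy at B3LYP-D3(BJ)/def2-SVP in the gas phase is 29.3 kcal/mol above the minimum at the reactant end of the path, with C4-C3 at 2.04 Å (bond order 0.76), C4-C7 at 2.42 Å (0.09).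

What remains is the height of the maximum. The path's own level yields a barrier of 49.1 kcal/mol in electronic energy above the minimum at the reactant end of the path at B3LYP-D3(BJ)/def2-SVP in the gas phase. A single-point energy on the same geometries gives a barrier of 51.8 kcal/mol in electronic energy above the minimum at the reactant end of the path at ωB97M-V/def2-TZVP//B3LYP-D3(BJ)/def2-SVP in the gas phase.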